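At the reactant end of the path, before any bond has started to change, there is one molecule, `COC(OC)c1cccc(C2=CC(=O)C(=O)O2)c1`. Its heterocycle is a five-membered ring of four carbons and one oxygen, and a benzene ring is attached to one of the ring carbons. With the labels in place, the whole step runs `COC(OC)c1cccc([C:10]2=[CH:9][C:3](=[O:1])[C:4](=[O:6])[O:5]2)c1>>COC(OC)c1cccc([C:10]([CH:9]=[C:3]=[O:1])=[O:5])c1.[C-:4]#[O+:6]`. As drawn, from left to right, this step is a loss of carbon monoxide from a furan-2,3-dione to an alpha-oxoketene.

How are the atoms of the heterocycle joined? O5 is the ring oxygen, bonded to C4 and to C10. C4 carries O6 as a carbonyl group and is bonded to C3. C3 carries O1 as another carbonyl group, so the two carbonyl carbons are directly bonded to each other. C3 is bonded to C9, and C9 is joined to C10 by the double bond of the ring.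

What do the reacting atoms bear? C9 carries one hydrogen. C10 carries the benzene ring directly. That benzene ring also bears a dimethoxymethyl group, a carbon with two methoxy groups and one hydrogen, meta to C10. C3 and C4 carry only their carbonyl oxygens and their ring neighbours.

Which bonds break? There are two, O5-C4 and C4-C3. Both belong to C4, so this carbon leaves the ring with O6 still attached, and the ring is opened at the same time. No two atoms that stand apart in the reactant become bonded in the products. One molecule gives two: the carbon monoxide `[C-:4]#[O+:6]`, made of C4 and O6, and the open chain `COC(OC)c1cccc(C(=O)C=C=O)c1`.

What becomes of the bonds that remain? O5-C10 rises to a double bond, which gives a ketone carbonyl group at C10, still carrying the benzene ring. C9-C10 drops to a single bond. C3-C9 rises to a double bond. C3-O1 is drawn double on both sides, and C3 is now the central carbon of the ketene, with C9 and its hydrogen between it and the ketone carbon. C4-O6 is drawn double in the reactant and triple in carbon monoxide, where C4 bears the formal negative charge and O6 the formal positive one.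

Counted from the minimum at the reactant end of the path, the energies are electronic, at B3LYP-D3(BJ)/def2-SVP in the gas phase; how far a bond has come is measured by the share made of its change in Wiberg bond order from end to end of the path. 28.6 kcal/mol up to the saddle point, +19.3 kcal/mol from end to end of the path. The saddle point has O5-C4 at 2.07 Å (bond order 0.25) and C4-C3 at 2.08 Å (bond order 0.35).

There the two breaking bonds have come 67% of their way on the mean; in its class, 158 steps computed alike, the median is 69% and eight of ten lie between 65% and 74%: this step lies inside that span. Cut in two at their median reaction energy, +18.8 kcal/mol, these steps part so: the less uphill half has its saddle points at a median of 67%, the other half at 72%: in this class the bonds have come less far at the saddle points of the less uphill steps; this step is of the more uphill half. Beside two other classes computed alike, from the most downhill on, each with its median reaction energy and the median of how far the bonds have come at its saddle points: a 1,3-dipolar cycloaddition of a sulfine (a thiocarbonyl oxide) to an alkyne, 405 steps: -57.5 kcal/mol, 30%; a propargyl Claisen-type [3,3]-sigmatropic rearrangement to an allene, 120 steps: -24.9 kcal/mol, 38%; this step's class, 158 steps: +18.8 kcal/mol, 69%.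

Over the steps of this step's class the bond in O5-C4's place is the further along at the saddle point in 78 of every 100, the one in C4-C3's place in 0; in 22 the two are level or no call can be made; in this step O5-C4 is the further along. On a next step of this step's class allow for 5 points to either side of the class's median: eight of ten or more of its steps lie within that; less far the less uphill that next step is. At the more reliable ωB97M-V/def2-TZVP the median reaction energy for the 1,3-dipolar cycloaddition of a sulfine to an alkyne would be about -50 kcal/mol in place of -57.5 kcal/mol.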